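`CN[O:4][CH2:1][O:8][CH:9](C)C`

Two bonds break and one forms in this step: C9-O8 breaks, C1-O4 breaks, and C9-O4 forms. The reactant `CN[O:4][CH2:1][O:8][CH:9](C)C` carries a methylene carbon, C1, held between two oxygen atoms. O4 is attached on its other side to the nitrogen that bears a methyl group; O8 is attached on its other side to C9, the central carbon of the isopropyl group. When the isopropyl carbon passes from O8 to O4, the C1 and O8 atoms are left with no further partners among the heavy atoms, and C1-O8 rises to a double bond. The fragment that leaves is formaldehyde, `[O:8]=[CH2:1]`, and what remains is `CN[O:4][CH:9](C)C`, in which O4 is bonded directly to C9. At the saddle point the reacting atoms C1, O4, C9 and O8 form a ring of four atoms. The saddle point and the minima on both sides of it were optimised at one level, and every other level enters as a single point on those structures. As a convention for all the energies, the level is B3LYP-D3(BJ)/def2-SVP in the gas phase and the energies are given in electronic energy, unless something else is named; a barrier is counted from the minimum at the reactant end of the path. How high is the saddle point above the reactant minimum at the level of the geometry, and where does the product pair lie? For the climb the calculation finds a 66.9 kcal/mol barrier in electronic energy above the minimum at the reactant end of the path at B3LYP-D3(BJ)/def2-SVP in the gas phase. The two ends of the path are separated by a reaction energy in electronic energy between the minima at the two ends of the path at B3LYP-D3(BJ)/def2-SVP in the gas phase that comes to 8.3 kcal/mol. What does the same set of structures give once the dispersion correction is left out of the level's name? The single points yield a 68.8 kcal/mol barrier in electronic energy above the minimum at the reactant end of the path at B3LYP/def2-SVP//B3LYP-D3(BJ)/def2-SVP in the gas phase. Set against the level of the geometry, going from B3LYP-D3(BJ)/def2-SVP to B3LYP/def2-SVP//B3LYP-D3(BJ)/def2-SVP, in electronic energy in the gas phase, raises the barrier, counted from the minimum at the reactant end of the path, by 1.9 kcal/mol. The product side then comes with a reaction energy in electronic energy between the minima at the two ends of the path at B3LYP/def2-SVP//B3LYP-D3(BJ)/def2-SVP in the gas phase that comes to 8.6 kcal/mol. What follows for the remaining level, which differs in both its parts? Here the computed value is a 72.3 kcal/mol barrier in electronic energy above the minimum at the reactant end of the path at ωB97M-V/def2-TZVP//B3LYP-D3(BJ)/def2-SVP in the gas phase. The accompanying quantity is a reaction energy in electronic energy between the minima at the two ends of the path at ωB97M-V/def2-TZVP//B3LYP-D3(BJ)/def2-SVP in the gas phase that comes to 9.7 kcal/mol. As for the difference in the barrier, going from B3LYP-D3(BJ)/def2-SVP to ωB97M-V/def2-TZVP//B3LYP-D3(BJ)/def2-SVP, in electronic energy in the gas phase, raises the barrier, counted from the minimum at the reactant end of the path, by 5.4 kcal/mol.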